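Let us start with what the board gives us: `C[CH:7]=[N+:6]=[N-:5].CS[C:3](C)=[CH2:8]>>CS[C@:3]1(C)[N:5]=[N:6][C@@H:7](C)[CH2:8]1`. On the left, C7 carries a methyl group and one hydrogen and is double-bonded to N6, which bears a formal plus charge; N5 stands at the end of that chain with a formal minus charge. On the alkene, C3 carries a methyl group and the sulfur of a methylthio group, and C8 is a plain methylene end. Two bonds form in the same step, C7-C8 and N5-C3, so a five-membered ring closes. C8-C3 drops to a single bond, and C7-N6 drops to a single bond.

As drawn, from left to right, this step is a 1,3-dipolar cycloaddition of a diazo compound to an alkene.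

We have one set of structures: the saddle point and the minima on both sides are optimised at B3LYP-D3(BJ)/def2-SVP, and every other level is a single point on those geometries. How high is the barrier at each level, and how far apart do the numbers lie? What does each level give for the reaction energy? We fix the convention for the energies. The setting, unless another is named: electronic energy, B3LYP-D3(BJ)/def2-SVP, the gas phase, with a barrier measured from the separated molecules.

Let us take the shifts in the barrier, beginning with the level that keeps the basis set: going from B3LYP-D3(BJ)/def2-SVP to B3LYP/def2-SVP//B3LYP-D3(BJ)/def2-SVP, in electronic energy in the gas phase, raises the barrier, counted from the separated molecules, by 7.6 kcal/mol. Now we change both functional and basis set. Then going from B3LYP-D3(BJ)/def2-SVP to PBE0-D3(BJ)/def2-TZVP//B3LYP-D3(BJ)/def2-SVP, in electronic energy in the gas phase, raises the barrier, counted from the separated molecules, by 1.5 kcal/mol. Next, going from B3LYP-D3(BJ)/def2-SVP to ωB97M-V/def2-TZVP//B3LYP-D3(BJ)/def2-SVP, in electronic energy in the gas phase, raises the barrier, counted from the separated molecules, by 4.0 kcal/mol. We keep one more level for the end of the row: going from B3LYP-D3(BJ)/def2-SVP to ωB97X-D/6-311+G(d,p)//B3LYP-D3(BJ)/def2-SVP, in electronic energy in the gas phase, raises the barrier, counted from the separated molecules, by 3.8 kcal/mol.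

And the barriers themselves, written in one row on the board? Keeping the structures of the saddle point and of the minima on both sides as B3LYP-D3(BJ)/def2-SVP gave them, the barrier in electronic energy above the separated molecules in the gas phase is 10.0 kcal/mol at B3LYP-D3(BJ)/def2-SVP, 17.6 kcal/mol at B3LYP/def2-SVP, 11.5 kcal/mol at PBE0-D3(BJ)/def2-TZVP, 14.0 kcal/mol at ωB97M-V/def2-TZVP and 13.8 kcal/mol at ωB97X-D/6-311+G(d,p).

Now the other end of the path: where do the two sides of the reaction stand relative to each other? We begin with the geometry's own level, which has a reaction energy that comes to -37.1 kcal/mol between the separate, relaxed molecules of the two sides, in electronic energy at B3LYP-D3(BJ)/def2-SVP in the gas phase. Beside it we write a reaction energy that comes to -29.9 kcal/mol between the separate, relaxed molecules of the two sides, in electronic energy at B3LYP/def2-SVP//B3LYP-D3(BJ)/def2-SVP in the gas phase. The next line of the board carries a reaction energy that comes to -41.8 kcal/mol between the separate, relaxed molecules of the two sides, in electronic energy at PBE0-D3(BJ)/def2-TZVP//B3LYP-D3(BJ)/def2-SVP in the gas phase. Under that stands a reaction energy that comes to -42.7 kcal/mol between the separate, relaxed molecules of the two sides, in electronic energy at ωB97M-V/def2-TZVP//B3LYP-D3(BJ)/def2-SVP in the gas phase. The row closes with a reaction energy that comes to -42.5 kcal/mol between the separate, relaxed molecules of the two sides, in electronic energy at ωB97X-D/6-311+G(d,p)//B3LYP-D3(BJ)/def2-SVP in the gas phase.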